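In `[CH2:6]=[N+:8](C)[N-:3]C(=O)C(F)(F)F` the methylene carbon C6 is doubly bonded to N8, which also bears a methyl group and a formal positive charge. The neighbouring N3 bears a formal negative charge and a trifluoroacetyl group. In `[CH:5]#[C:7]Br` the triple bond joins C7, which carries the bromine, to C5, which carries hydrogen. Both paths start from these same two molecules, and both make one new carbon-carbon bond and one new carbon-nitrogen bond. What separates them is which alkyne carbon meets which end of the first molecule.

On the path named substituted carbon at nitrogen, C6-C5 and N3-C7 form, giving `C[N:8]1[CH2:6][CH:5]=[C:7](Br)[N:3]1C(=O)C(F)(F)F`, with the bromine on the carbon attached to N3. On the path named substituted carbon at carbon, C6-C7 and N3-C5 form, giving `C[N:8]1[CH2:6][C:7](Br)=[CH:5][N:3]1C(=O)C(F)(F)F`, with the bromine on the carbon attached to C6. In both, C6-N8 drops to a single bond, and the bond between C5 and C7 ends as a double bond.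

From these structures alone, one pairing would be expected to have the edge. The forecaster reasoned that the trifluoroacetyl group would pull electron density from N3, and so mistook C6 for the more nucleophilic end of the dipole, which in an azomethine imine such as this is the terminal nitrogen, N3. On that mistaken premise, the forecaster thought that N3 would be the more sluggish end. It reasoned that the bromine would make C7 the more electrophilic alkyne carbon. The forecaster argued that the leading carbon end should seek that carbon, which would pair C6 with C7 and leave C5 to close onto N3. It reasoned that the other pairing would put the trifluoroacetyl group and the bromine in each other's way. The forecaster expected that the substituted carbon at carbon path would have the lower barrier.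

Energies are given in electronic energy at ωB97M-V/def2-TZVP//B3LYP-D3(BJ)/def2-SVP in the gas phase, unless something else is named, and a barrier is counted from the separated molecules. As to the two barriers, the blind forecast that the substituted carbon at carbon path would have the lower barrier does not hold: the barrier in electronic energy above the separated molecules at ωB97M-V/def2-TZVP//B3LYP-D3(BJ)/def2-SVP in the gas phase on the substituted carbon at carbon path, 12.4 kcal/mol, and that on the substituted carbon at nitrogen path, 12.7 kcal/mol, are about the same.

The transition states come next. The bond orders are of Wiberg's kind, in the IAO basis and the charges are IAO charges, at B3LYP-D3(BJ)/def2-SVP. The transition state is early in both paths. C6-C5 has made 36% of its change in bond order at the transition state of the substituted carbon at nitrogen path, and N3-C7 has made 15% of its change in bond order. At the transition state of the substituted carbon at nitrogen path, N3-C7 is less advanced than C6-C5. In the other pairing, C6-C7 has made 29% of its change in bond order at the transition state of the substituted carbon at carbon path, and N3-C5 has made 21% of its change in bond order.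

The charges on the four reacting atoms can be set side by side. The dipole ends carry a charge of -0.31 e on N3 and a charge of -0.13 e on C6. The alkyne carbons carry a charge of -0.22 e on C7 and a charge of -0.15 e on C5. Turning to the other pairing, the dipole ends carry a charge of -0.33 e on N3 at the transition state of the substituted carbon at nitrogen path and a charge of -0.15 e on C6. The alkyne carbons there carry a charge of -0.24 e on C5 and a charge of -0.16 e on C7.

With both transition states in view, the two barriers can be compared directly. The barrier in electronic energy above the separated molecules at ωB97M-V/def2-TZVP//B3LYP-D3(BJ)/def2-SVP in the gas phase of the substituted carbon at nitrogen path and that of the substituted carbon at carbon path lie 0.3 kcal/mol apart, which counts as about the same. The substituted carbon at carbon path and the substituted carbon at nitrogen path lie too close to name a winner.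

Now the two products. The reaction energy in electronic energy between the separate, relaxed molecules of the two sides at ωB97M-V/def2-TZVP//B3LYP-D3(BJ)/def2-SVP in the gas phase on the substituted carbon at nitrogen path, -60.3 kcal/mol, is higher than that on the substituted carbon at carbon path, -64.1 kcal/mol.

A final comparison concerns the barriers once more. The barrier in electronic energy above the separated molecules at B3LYP-D3(BJ)/def2-SVP in the gas phase on the substituted carbon at carbon path, 6.4 kcal/mol, and that on the substituted carbon at nitrogen path, 7.3 kcal/mol, are about the same.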